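The forecaster saw the structures and the bonds that change. It saw no number of the calculation. I start where it started, with the drawing, and I write the step down: `Clc1ccc([CH:9]=[N+:6]=[N-:1])cc1.C[C:2]#[C:5]c1ncco1>>C[C:2]1=[C:5](c2ncco2)[N:1]=[N:6][C@@H:9]1c1ccc(Cl)cc1`.

As drawn, from left to right, this step is a 1,3-dipolar cycloaddition of a diazo compound to an alkyne.

Partner A is `[N-:1]=[N+:6]=[CH:9]c1ccc(Cl)cc1`, which bears N1, N6 and C9, and partner B is `C[C:2]#[C:5]c1ncco1`, which bears C2 and C5.

I read the structures before anything else. C9 carries a hydrogen and the chlorophenyl ring, and it is joined to N6, which is joined to N1. C2 carries a methyl group. C5 carries the oxazole ring. C2 and C5 are joined by a triple bond in partner B and by a double bond in the product. Two bonds form, C9-C2 and N1-C5, and a ring of five atoms closes. C9-N6 drops to a single bond. That much I can commit to from the drawing alone.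

Now I follow the forecaster. The forecaster reasoned that C9 was the nucleophilic end of partner A. It reasoned that the oxazole ring on C5 made C2 the more electrophilic carbon of the triple bond. The forecaster concluded that the interaction of C9 with C2 would dominate. It expected C9-C2 to be the shorter forming bond at the transition state and N1-C5 the longer one.

Then it turned to the height of the barrier. The forecaster thought alkynes poorer partners than activated alkenes. It assumed that the methyl group would raise the orbital energy of the alkyne. It judged that the aryl group would make partner A a little less reactive. It expected the oxazole ring to lower the acceptor orbital of partner B. The forecaster inferred one figure for the barrier from that balance. The forecaster reasoned that a strongly exothermic step forming two sigma bonds would have an early transition state.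

I turn to the calculation now, and I take the saddle point. It has a single imaginary frequency of 425i cm-1, and along the path the bonds change in one stage.

I look at the C9-C2 contact. The optimised structure has a C9-C2 distance of 2.24 Å at the transition state. The forecast of 2.25 Å for C9-C2 proved 0.01 Å too long, which counts as a hit.

The second forming bond stands at an N1-C5 distance of 2.32 Å. The forecast of 2.55 Å for N1-C5 proved 0.23 Å too long.

Where do these two contacts end up? The product ring holds a C9-C2 distance of 1.50 Å at the product end of the path and an N1-C5 distance of 1.43 Å. I check how the motion at the saddle point is shared out: of the stretching of the two forming bonds in the imaginary mode, C9-C2 makes up 63%, and of the stretching of the two forming bonds in the imaginary mode, N1-C5 makes up 37%.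

Distances are one measure, and I want a second one. I settle the terms: by bond order is meant the Wiberg bond order in the IAO basis, by charge the IAO charge, at B3LYP-D3(BJ)/def2-SVP. The forming bonds show a bond order of 0.30 for C9-C2 at the transition state and a bond order of 0.24 for N1-C5. The drawn multiple bonds carry a bond order of 1.25 for C9-N6, a bond order of 2.40 for C2-C5 and a bond order of 2.30 for N1-N6. C9-C2 has covered 30% of the way to its product bond order, and N1-C5 has covered 22% of the way to its product bond order. The two forming bonds have made 26% of their change in bond order on average. On the position along the path, the blind forecast that the transition state would be early holds: the transition state is early.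

What about the frontier orbitals of the separate partners? Partner A has the HOMO of partner A at -5.7 eV at B3LYP-D3(BJ)/def2-SVP and the LUMO of partner A at -1.8 eV at B3LYP-D3(BJ)/def2-SVP. Partner B has the HOMO of partner B at -6.4 eV at B3LYP-D3(BJ)/def2-SVP and the LUMO of partner B at -1.0 eV at B3LYP-D3(BJ)/def2-SVP. The gap from the HOMO of partner A to the LUMO of partner B at B3LYP-D3(BJ)/def2-SVP, 4.7 eV, and the gap from the HOMO of partner B to the LUMO of partner A at B3LYP-D3(BJ)/def2-SVP, 4.6 eV, are about the same.

Which way does charge move between the partners at the saddle point? Partner A has given up 0.12 e of charge at the transition state, and partner B has taken up 0.12 e of charge at the transition state. I check the atoms themselves. On partner A, C9 carries -0.22 e on C9 at the reactant end of the path and then -0.13 e on C9 at the transition state. On partner B, C2 carries 0.02 e on C2 at the reactant end of the path and then -0.02 e on C2 at the transition state.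

Only the energies remain. The level is ωB97M-V/def2-TZVP//B3LYP-D3(BJ)/def2-SVP in the gas phase, the energies are given in electronic energy and a barrier is counted from the complex of the two partners, unless something else is named. The whole step comes to a reaction energy of -47.4 kcal/mol between the minima at the two ends of the path, in electronic energy at ωB97M-V/def2-TZVP//B3LYP-D3(BJ)/def2-SVP in the gas phase. The climb comes out as a barrier of 23.7 kcal/mol above the complex of the two partners, in electronic energy at ωB97M-V/def2-TZVP//B3LYP-D3(BJ)/def2-SVP in the gas phase. The blind forecast of 17.0 kcal/mol for the barrier in electronic energy above the complex of the two partners at ωB97M-V/def2-TZVP//B3LYP-D3(BJ)/def2-SVP in the gas phase proved 6.7 kcal/mol too low.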